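Which bonds change in `n1c2c(cccc2)cc(NC([C@@H](CCc2ccccc2)NC(C[C@H]2C[C@H](N)C[N:5]2CCC[CH2:9][Br:6])=O)=O)c1>>C(N[C@H](CCc1ccccc1)C(=O)Nc1cc2c(nc1)cccc2)(=O)C[C@@H]1[N+:5]2(C[C@@H](N)C1)CCC[CH2:9]2.[Br-:6]`? N5-C9 forms and C9-Br6 breaks. The step is a displacement of bromide by an amine of the same chain, which closes a ring.

What do the reacting atoms carry? N5 is the ring nitrogen, bonded to two ring carbons and to the four-carbon chain. C9 is the methylene at the far terminus of that chain, and it bears Br6. One ring carbon next to N5 holds a side chain with two amide groups. That side chain and the primary amine on the ring keep all their bonds in the drawn step.

What does the product look like? Its nitrogen bears four carbons and a formal positive charge, and a second five-membered ring shares that nitrogen with the first. Bromide stands apart as an anion.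

How long are the two changing bonds at the saddle point? The optimised structure has 2.08 Å for N5-C9 and 2.44 Å for C9-Br6 in the transition structure. For comparison, the calculation shows C9-Br6 of length 1.96 Å at the reactant end and N5-C9 measuring 1.50 Å at the path's end.

Here, Wiberg bond orders stem from GFN2-xTB. What values do the two changing bonds take at the saddle point? The computed structure carries an N5-C9 bond order of 0.30 at the saddle point and a C9-Br6 bond order of 0.58.

How high does the barrier lie, and where does the step finish? OrbMol v2 (a neural network potential) produced energies and geometries. For the energies, the zero is the minimum at the start of the path, with gas-phase electronic energy, except where stated. The climb comes out as a barrier of 21.3 kcal/mol. For the whole step the computation gives a reaction energy of -5.0 kcal/mol, from the first minimum to the last, the products staying together as an ion pair. The path began from a single starting conformer. The potential approximates ωB97M-V in def2-TZVPD.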